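`FC(F)(F)/[CH:1]=[CH:7]/[CH:8]=[CH2:9].C1CC1[CH:2]=[O:5]>>FC(F)(F)[C@H:1]1[CH:7]=[CH:8][CH2:9][C@H:2](C2CC2)[O:5]1`

`[CH2:9]=[CH:8][CH:7]=[CH2:1].C1CC1[CH:2]=[O:5]>>C1CC1[C@H:2]1[CH2:9][CH:8]=[CH:7][CH2:1][O:5]1`

The pair shown is made of two reactions of a single class: from left to right as drawn, a hetero-Diels-Alder reaction of a diene with a heterodienophile each time.

One group separates the two drawings: the trifluoromethyl member carries a trifluoromethyl group on C1, where the hydrogen member carries a hydrogen. On the left-hand side of each reaction stand two molecules: an open-chain diene with the carbons C1, C7, C8 and C9 in a row, and an aldehyde whose carbon C2 is double-bonded to O5 and bears a cyclopropyl ring. On the right-hand side of each stands one molecule, with a ring of six atoms in the order C1, C7, C8, C9, C2, O5. That ring has two bonds that the left-hand side lacks: C9-C2 and C1-O5. C7-C1 drops to a single bond, C9-C8 drops to a single bond, and C2-O5 drops to a single bond, so three double bonds are gone. C8-C7 rises to a double bond. The changed group sits directly on an atom whose bonds change. On the left-hand side, C1 is an end of the diene and the group is attached to that doubly bonded carbon. On the right-hand side, C1 is a ring carbon bonded to O5, and the group stands next to the ring oxygen.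

Lower means more negative or less positive, and a lower member is named only where the two differ by more than 1.0 kcal/mol; one definition serves both members: right-hand side less left-hand side, taken between the separate, relaxed molecules of the two sides; the four reaction energies are electronic energies, computed for the gas phase; the four numbers rest on the structures optimised at B3LYP-D3(BJ)/def2-SVP. At B3LYP-D3(BJ)/def2-SVP the reaction energy of the trifluoromethyl member is -24.1 kcal/mol and that of the hydrogen member -22.6 kcal/mol: a difference of 1.5 kcal/mol, and the trifluoromethyl member lies lower. The trifluoromethyl member's reaction energy at B3LYP-D3(BJ)/def2-TZVP amounts to -16.4 kcal/mol, the hydrogen member's to -16.4 kcal/mol: to the tenth the two values agree, too close to call. The hydrogen member's reaction energy less the trifluoromethyl member's equals the energy of an exchange on paper, in which the hydrogen member's reaction runs forwards and the trifluoromethyl member's backwards. The step from B3LYP-D3(BJ)/def2-SVP to B3LYP-D3(BJ)/def2-TZVP changes the reaction energy of the trifluoromethyl member by +7.7 kcal/mol and that of the hydrogen member by +6.2 kcal/mol; the difference was +1.5 kcal/mol and becomes 0.0 kcal/mol: a change of 1.5 kcal/mol. Within the class (527 counted pairs from 530 reactions), the median shift of a reaction energy is 6.7 kcal/mol in size, the median change of a difference 0.4 kcal/mol; eight in ten differences change by 1.0 kcal/mol or less; a lower member can be named at B3LYP-D3(BJ)/def2-SVP in 381 pairs: at B3LYP-D3(BJ)/def2-TZVP the same member is lower in 360, the other in 2, and the call is too close in 19; this pair was itself counted. If the pair is a new one of this class, no correction is applied: the difference at B3LYP-D3(BJ)/def2-SVP is taken over at B3LYP-D3(BJ)/def2-TZVP, and eight times out of ten that misses by 1.0 kcal/mol or less; the lower member stays the lower in 360 of 381 pairs that can be ranked; the 0.4 kcal/mol of a difference compares with 6.7 kcal/mol for a reaction energy on its own: at least double; what is measured is the change of level, not the error of either level. The rule, applied to this pair, misses by 1.5 kcal/mol, outside the 1.0 kcal/mol allowed; and a ranking is possible at B3LYP-D3(BJ)/def2-SVP (the trifluoromethyl member lower) but not at B3LYP-D3(BJ)/def2-TZVP.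

How often such an estimate holds was counted on some computed cases of the class; for further cases it may hold less often.

The reaction energies are better taken from ωB97M-V/def2-TZVP, which on the same geometries gives -24.1 kcal/mol for the hydrogen member and -25.3 kcal/mol for the trifluoromethyl member. By those values the trifluoromethyl member has the lower reaction energy.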